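Bonds to make and break in `CC(=O)[N:3]=[S@@:4](C(C)(C)C)[CH2:5][CH:7]=[CH2:8]>>CC(=O)[N:3]([CH2:8][CH:7]=[CH2:5])[S:4]C(C)(C)C`: C8-N3 forms and C5-S4 breaks. As drawn, from left to right, this step is a [2,3] rearrangement of an allyl sulfilimine to an N-allyl sulfenamide. In the reactant, the sulfur S4 carries three groups: a tert-butyl group, the allyl chain through C5, and N3, to which it is drawn with a double bond. S4 bears a stereo mark in this drawing. N3 carries an acetyl group through the carbonyl carbon. The allyl chain runs from the methylene C5 through the methine C7 to the terminal methylene C8, and its double bond lies between C7 and C8. On the product side, C8-C7 drops to a single bond and C7-C5 rises to a double bond, and C5 is a terminal methylene bonded to C7 alone. N3 has three neighbours, the acetyl carbon, C8 and S4, and its link to S4 is drawn single. S4 has two neighbours, N3 and the tert-butyl carbon, and it bears no stereo mark in the product.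

The level is B3LYP-D3(BJ)/def2-SVP throughout, and the kind of energy is electronic; the geometries are those optimised in the gas phase, and a solvent model enters by single-point energies on them; each barrier stands above the reactant at its lowest located minimum. For this step the calculation gives a barrier of 14.7 kcal/mol in a conductor-like polarizable continuum model of acetonitrile and of 14.2 kcal/mol in the SMD (solvation model based on density) continuum model of acetonitrile: the change of model shifts the barrier by -0.5 kcal/mol. In the class as counted, 43 steps, the median shift of the barrier is -0.7 kcal/mol; eight of ten lie between -0.8 kcal/mol and -0.4 kcal/mol; this step, itself counted, lies within that span. With a further step of the class in view, the barrier in the conductor-like model of acetonitrile less 0.7 kcal/mol serves as the estimate of the one in the SMD model of acetonitrile; the margin that goes with the estimate is 0.3 kcal/mol (so far does the span reach from its median); such a margin leaves each model's own error aside. With this step's own numbers the rule reads 14.7 kcal/mol less 0.7 kcal/mol, or 14.0 kcal/mol, beside 14.2 kcal/mol computed in the SMD model of acetonitrile; the gap, 0.2 kcal/mol, lies inside the margin; with nothing taken off the gap would be 0.5 kcal/mol. On the same geometries the more reliable ωB97M-V/def2-TZVP puts this step's gas-phase barrier 10.3 kcal/mol higher than B3LYP-D3(BJ)/def2-SVP does.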